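One bond has to break in this step, and the drawing shows which one: `C[C@@H:5]1[C:6](=O)[CH:7]=[C:9]1c1cccnc1>>C/[CH:5]=[C:9](/c1cccnc1)[CH:7]=[C:6]=O`. C6-C5 breaks. Nothing has to be made between atoms that start apart; the making happens in bonds that are already there. C6-C7 rises to a double bond, C9-C5 rises to a double bond, and C7-C9 drops to a single bond. The reactant is a four-membered ring of carbons carrying a ketone, a methyl group and a pyridine ring. C6 holds the ketone oxygen, C5 the methyl group and C9 the pyridine ring.

As drawn, from left to right, this step is an electrocyclic ring opening of a cyclobutenone to a vinylketene.

Anyone planning around this compound wants one figure for the barrier, yet a single saddle point can be quoted as several figures, all correct. How high is the climb from the ring to the saddle point? Which energy, method and surroundings stand behind that figure? How far does it move when the method changes? What happens to it when a solvent comes in? And where does the step land?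

The terms come before any figure. The setting, unless another is named: electronic energy, ωB97M-V/def2-TZVP//B3LYP-D3(BJ)/def2-SVP, the gas phase; a barrier is measured from the reactant at its lowest located minimum.

In the calculation, the step has to clear a 31.3 kcal/mol barrier at ωB97M-V/def2-TZVP//B3LYP-D3(BJ)/def2-SVP in the gas phase, in electronic energy, above the reactant at its lowest located minimum.

Now keep the structures and swap the method. On the geometries optimised at B3LYP-D3(BJ)/def2-SVP, the saddle point's and those of the minima on both sides, the barrier in electronic energy above the reactant at its lowest located minimum in the gas phase comes to 28.4 kcal/mol at B3LYP-D3(BJ)/def2-SVP, 27.2 kcal/mol at B3LYP-D3(BJ)/def2-TZVP, 30.7 kcal/mol at M06-2X/6-311+G(d,p), 31.2 kcal/mol at PBE0-D3(BJ)/def2-SVP and 31.3 kcal/mol at ωB97M-V/def2-TZVP.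

Each method can also be set against the one that produced the structures. Staying in the same family of methods, in electronic energy in the gas phase, the change from B3LYP-D3(BJ)/def2-SVP to B3LYP-D3(BJ)/def2-TZVP//B3LYP-D3(BJ)/def2-SVP lowers the barrier, counted from the reactant at its lowest located minimum, by 1.2 kcal/mol. Moving to another family, in electronic energy in the gas phase, the change from B3LYP-D3(BJ)/def2-SVP to M06-2X/6-311+G(d,p)//B3LYP-D3(BJ)/def2-SVP raises the barrier, counted from the reactant at its lowest located minimum, by 2.3 kcal/mol. The third comparison runs the same way: in electronic energy in the gas phase, the change from B3LYP-D3(BJ)/def2-SVP to PBE0-D3(BJ)/def2-SVP//B3LYP-D3(BJ)/def2-SVP raises the barrier, counted from the reactant at its lowest located minimum, by 2.8 kcal/mol.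

Two solvents come in next, each treated with two continuum models. Going from the gas phase to a conductor-like polarizable continuum model of toluene at B3LYP-D3(BJ)/def2-SVP, in electronic energy, raises the barrier, counted from the reactant at its lowest located minimum, by 1.2 kcal/mol. With the second model of that solvent, going from the gas phase to the SMD (solvation model based on density) continuum model of toluene at B3LYP-D3(BJ)/def2-SVP, in electronic energy, raises the barrier, counted from the reactant at its lowest located minimum, by 1.4 kcal/mol. Turning to the other solvent, going from the gas phase to a conductor-like polarizable continuum model of acetonitrile at B3LYP-D3(BJ)/def2-SVP, in electronic energy, raises the barrier, counted from the reactant at its lowest located minimum, by 2.1 kcal/mol. And with its second model, going from the gas phase to the SMD (solvation model based on density) continuum model of acetonitrile at B3LYP-D3(BJ)/def2-SVP, in electronic energy, raises the barrier, counted from the reactant at its lowest located minimum, by 2.4 kcal/mol.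

That leaves the far side of the saddle point, where the open chain sits. The step has a reaction energy of 0.3 kcal/mol at B3LYP-D3(BJ)/def2-SVP in the gas phase, in electronic energy, between the minima at the two ends of the path. It also has a reaction energy of 1.4 kcal/mol at ωB97M-V/def2-TZVP//B3LYP-D3(BJ)/def2-SVP in the gas phase, in electronic energy, between the minima at the two ends of the path.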